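Two new bonds have to be made in `CC(=O)[C:9]#[N+:1][S-:6].CC(C)(C)[C:8]#[CH:7]>>CC(=O)[c:9]1[n:1][s:6][c:8](C(C)(C)C)[cH:7]1`: C9-C7 and S6-C8. Neither of them exists on the left side of the arrow. No bond has to be broken outright: every bond of the two reactants is still present on the right. C9-N1 and C7-C8 stand on both sides, drawn as triple bonds on the left and as ring bonds on the right. In `CC(=O)[C:9]#[N+:1][S-:6]` the carbon C9 carries the acetyl group and is triply bonded to N1; N1 bears the formal positive charge and is bonded to S6, which bears the formal negative charge. In `CC(C)(C)[C:8]#[CH:7]` the carbon C7 carries the terminal hydrogen, and C8 carries the tert-butyl group. The drawn labels pair C9 with C7 and S6 with C8, so the acetyl group and the tert-butyl group end up on the two carbons that flank C7 in the ring. Sulfur ends up bonded to the carbon with the tert-butyl group, and nitrogen to the carbon with the acetyl group. The product `CC(=O)c1cc(C(C)(C)C)sn1` has a five-membered ring of three carbons, one nitrogen and one sulfur, and its nitrogen and sulfur are neighbours.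

As drawn, from left to right, this step is a 1,3-dipolar cycloaddition of a nitrile sulfide to an alkyne.

What follows is electronic energy at B3LYP-D3(BJ)/def2-SVP in the gas phase wherever nothing else is named, with each barrier counted from the complex of the two partners. Throughout, by bond order is meant the Wiberg bond order in the IAO basis, by charge the IAO charge.

Where on the path does the transition state lie? The transition state comes at 14% of the stretch of the path in which the bonds change. Judged by how far the bond changes have come, the transition state is early. The pairs to look at there are C9 with C7 and S6 with C8. 14% into the stretch of the path in which the bonds change, the electronic energy at B3LYP-D3(BJ)/def2-SVP in the gas phase stands at 6.7 kcal/mol above the complex of the two partners; C9-C7 is 2.11 Å long (bond order 0.29), S6-C8 is 3.48 Å long (0.12).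

How high is this saddle point? The calculation gives a 6.7 kcal/mol barrier in electronic energy above the complex of the two partners at B3LYP-D3(BJ)/def2-SVP in the gas phase. Beside it stands an 11.0 kcal/mol barrier in electronic energy above the complex of the two partners at ωB97M-V/def2-TZVP//B3LYP-D3(BJ)/def2-SVP in the gas phase.

Do the bonds change in one stretch or in separate stages? Along the path the bonds change in one stage. And do C9-C7 and S6-C8 change together or one after the other? Along the path C9-C7 changes before S6-C8. C9-C7 is half changed at 25% of the stretch of the path in which the bonds change, and S6-C8 is half changed at 56% of that stretch.

C9-C7 and S6-C8 are again the bonds to look at. 98% into the stretch of the path in which the bonds change, the electronic energy at B3LYP-D3(BJ)/def2-SVP in the gas phase stands at 70.3 kcal/mol below the complex of the two partners; C9-C7 is 1.44 Å long (bond order 1.18), S6-C8 is 1.91 Å long (1.06). The point at 98% of that stretch is not the path's end: its energy stands 9.7 kcal/mol above the minimum at the product end of the path. For the step as a whole there is a reaction energy in electronic energy between the minima at the two ends of the path at B3LYP-D3(BJ)/def2-SVP in the gas phase that comes to -80.0 kcal/mol. This step's reaction energy is better taken from ωB97M-V/def2-TZVP, which on the same geometries gives -89.2 kcal/mol.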